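Which bonds have to be made and broken in this reaction: `C1CC1[N+:5](=[CH2:7])[O-:1].C[C:4](C=O)=[CH2:2]>>C[C@@:4]1(C=O)[O:1][N:5](C2CC2)[CH2:7][CH2:2]1`? Two new bonds form, C7-C2 and O1-C4. Two double bonds of the drawing give way as well: C7-N5 drops to a single bond, and C2-C4 drops to a single bond.

Now read the two partners atom by atom. N5 carries the cyclopropyl group and the positive charge, O1 is bonded to it and carries the negative charge, and C7 is a methylene end. In the other molecule, C4 carries a methyl group and the formyl group, and C2 is the methylene end. So C7 joins C2, O1 joins C4, and the product has a ring of five atoms: O1, N5, C7, C2 and C4. Both formal charges are gone from the drawing. As drawn, from left to right, this step is a 1,3-dipolar cycloaddition of a nitrone to an alkene.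

Where do the energies come from? The saddle point and the minima on both sides were optimised at B3LYP-D3(BJ)/def2-SVP, in gas phase. At the saddle point the reacting atoms form a ring of five atoms, and the structure is endo, with the formyl group s-cis to the reacting C2-C4 double bond. Every other level here is a single point on those geometries.

So what do you want to know? How high is the barrier at the geometry's own level? What do the other levels give for this one saddle point? And how far does each of them stand from the geometry's own level?

Here the level is B3LYP-D3(BJ)/def2-SVP in the gas phase, energies are told in electronic energy and a barrier is measured from the separated molecules, save where something else is named. For the climb from the two molecules, the calculation gives a barrier of 4.2 kcal/mol in electronic energy above the separated molecules at B3LYP-D3(BJ)/def2-SVP in the gas phase. Next on your list stands a barrier of 12.2 kcal/mol in electronic energy above the separated molecules at B3LYP/6-31G(d)//B3LYP-D3(BJ)/def2-SVP in the gas phase. Then comes a barrier of 9.7 kcal/mol in electronic energy above the separated molecules at M06-2X/6-311+G(d,p)//B3LYP-D3(BJ)/def2-SVP in the gas phase. The remaining two levels share one functional and differ in basis set. One of them yields a barrier of 3.1 kcal/mol in electronic energy above the separated molecules at PBE0-D3(BJ)/def2-SVP//B3LYP-D3(BJ)/def2-SVP in the gas phase. The other yields a barrier of 7.5 kcal/mol in electronic energy above the separated molecules at PBE0-D3(BJ)/def2-TZVP//B3LYP-D3(BJ)/def2-SVP in the gas phase.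

What about the two ends of the path? Keep the levels in the same order. This step carries a reaction energy that comes to -28.3 kcal/mol in electronic energy between the separate, relaxed molecules of the two sides at B3LYP-D3(BJ)/def2-SVP in the gas phase. Next you have a reaction energy that comes to -23.4 kcal/mol in electronic energy between the separate, relaxed molecules of the two sides at B3LYP/6-31G(d)//B3LYP-D3(BJ)/def2-SVP in the gas phase. Then stands a reaction energy that comes to -33.3 kcal/mol in electronic energy between the separate, relaxed molecules of the two sides at M06-2X/6-311+G(d,p)//B3LYP-D3(BJ)/def2-SVP in the gas phase. The pair with the shared functional brings a reaction energy that comes to -35.7 kcal/mol in electronic energy between the separate, relaxed molecules of the two sides at PBE0-D3(BJ)/def2-SVP//B3LYP-D3(BJ)/def2-SVP in the gas phase. Its partner brings a reaction energy that comes to -31.0 kcal/mol in electronic energy between the separate, relaxed molecules of the two sides at PBE0-D3(BJ)/def2-TZVP//B3LYP-D3(BJ)/def2-SVP in the gas phase.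

Back to the barrier, then, and to the last question: how far is each level from the geometry's own? Go through them once more, in the same order. From B3LYP-D3(BJ)/def2-SVP to B3LYP/6-31G(d)//B3LYP-D3(BJ)/def2-SVP the barrier, counted from the separated molecules, rises by 8.0 kcal/mol; both barriers are in electronic energy in the gas phase. Next, from B3LYP-D3(BJ)/def2-SVP to M06-2X/6-311+G(d,p)//B3LYP-D3(BJ)/def2-SVP the barrier, counted from the separated molecules, rises by 5.5 kcal/mol; both barriers are in electronic energy in the gas phase. For the pair, from B3LYP-D3(BJ)/def2-SVP to PBE0-D3(BJ)/def2-SVP//B3LYP-D3(BJ)/def2-SVP the barrier, counted from the separated molecules, falls by 1.1 kcal/mol; both barriers are in electronic energy in the gas phase. And for its partner, from B3LYP-D3(BJ)/def2-SVP to PBE0-D3(BJ)/def2-TZVP//B3LYP-D3(BJ)/def2-SVP the barrier, counted from the separated molecules, rises by 3.3 kcal/mol; both barriers are in electronic energy in the gas phase.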